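Here is the step as drawn, with labels on the reacting atoms: `c1coc([C:6](c2ccco2)=[CH:5][CH2:3][N:1]=[N+:9]=[N-:8])c1>>c1coc([C:6](c2ccco2)([N:8]=[N+:9]=[N-:1])[CH:5]=[CH2:3])c1`. In the reactant, C6 carries two furan rings and is joined to C5 by a double bond. C6 has no hydrogen. C5 carries one hydrogen and links C6 to C3. C3 is a methylene carbon with two hydrogens, and it carries the azide group through N1. The azide group is a chain of three nitrogens: N1 stands on carbon, N9 stands in the middle with a formal plus charge, and N8 stands at the free end with a formal minus charge. Each furan is a ring of five atoms, four carbons and one oxygen. Each of these rings is joined to C6 through the ring carbon next to its oxygen, and the two are the same group.

As drawn, from left to right, this step is a [3,3]-sigmatropic shift of an allylic azide (Winstein rearrangement).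

Now follow the labelled atoms from left to right. N8, the free end of the nitrogen chain, forms a new bond to C6, the carbon with the two furan rings. N1-C3 breaks, and the methylene carbon C3 loses its nitrogen. In the carbon chain, C5-C6 drops to a single bond and C3-C5 rises to a double bond. The same three carbons stand in the same sequence on both sides, and the double bond has moved along them. In the nitrogen chain, N8-N9 and N9-N1 are drawn as double bonds on both sides. The formal charges are drawn differently: the minus charge stands on N8 in the reactant and on N1 in the product, while the plus charge stays on N9.

The product therefore has a different carbon bearing the azide group. C6 now carries four groups: the two furan rings, N8 and C5. C5 carries one hydrogen, and C3 is a methylene end with two hydrogens. In the reactant, the carbon bearing the azide group has one carbon neighbour. In the product, it has three. The furan rings are drawn alike on both sides.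

Energies are electronic, at B3LYP-D3(BJ)/def2-SVP in the gas phase, counted from the minimum at the reactant end of the path; how far a bond has come means the share made of its change in Wiberg bond order between the path's two ends. The barrier comes to 25.9 kcal/mol, the reaction energy to +11.9 kcal/mol. The saddle point in numbers: N8-C6 2.22 Å (bond order 0.27) and N1-C3 2.48 Å (bond order 0.17). At the saddle point the two forming and breaking bonds have come 56% of their way on the mean; its class, 72 steps computed alike, has a median of 52%, with eight of ten from 49% to 54%: this step lies over the upper end of that span. These steps split at their median reaction energy, +3.5 kcal/mol: the less uphill half has its saddle points at a median of 50%, the other half at 54%: in this class the bonds have come less far at the saddle points of the less uphill steps; this step is of the more uphill half. From class to class: of the 167 classes computed alike, the third whose median reaction energies are the most downhill (-107.9 kcal/mol to -35.0 kcal/mol) has its classes' saddle points at a median of 26%, the middle third 39%, the third at the uphill end (-7.8 kcal/mol to +38.4 kcal/mol) 51%; this step's class, at +3.5 kcal/mol, is of the last third; for related steps textbooks know this direction, the more downhill the earlier the saddle point, as the Hammond postulate. In 0 of every 100 steps of this step's class the bond that stands in N8-C6's place is further along at the saddle point than the one in N1-C3's, in 90 the other way round; in 10 the two are level or no call can be made; in this step N1-C3 is the further along. Eight of ten or more of the steps of this step's class keep within 3 points of its median; allow for as much on a next step of the class; less far the less uphill that next step is.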